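On the board we have `[H]/N=C/[N+:9](C)([O-:4])[CH:11]=C>>[H]/N=C/[N:9](C)[O:4][CH:11]=C`, the first reaction, and `N[C:12](=[N+:1]=[CH-:5])[CH2:2]N>>N/[C:12]([N:1]=[CH2:5])=[CH:2]/N`, the second reaction.

We turn to the first reaction and read its left side atom by atom. One molecule goes in, `[H]/N=C/[N+:9](C)([O-:4])[CH:11]=C`. At its centre sits N9, a nitrogen with four neighbours and a formal positive charge. The four neighbours are a methyl group, the oxide oxygen O4 with its formal negative charge, the vinyl carbon C11, and the carbon of an imine arm. That imine carbon is double-bonded to a nitrogen that carries one hydrogen. C11 is itself double-bonded to a terminal methylene carbon. Now we read the right side, `[H]/N=C/[N:9](C)[O:4][CH:11]=C`. N9-C11 breaks and C11-O4 forms. The vinyl group leaves the nitrogen and lands on the oxygen next door, while O4 stays attached to N9. What we find at the end is an oxygen bridging N9 and C11, a nitrogen with three neighbours, and both formal charges gone. The methyl group, the imine arm and the vinyl double bond are drawn the same on both sides. Every hydrogen keeps its partner. We count the bonds to hydrogen while we are here: one on the imine nitrogen, one on the imine carbon, three in the methyl group, three on the vinyl group, eight altogether.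

Each barrier is counted from the minimum at the reactant end of the path; all stand at ωB97M-V/def2-TZVP on geometries from B3LYP-D3(BJ)/def2-SVP in the gas phase. A frequency calculation at B3LYP-D3(BJ)/def2-SVP gives the zero-point and thermal terms; the temperature is 298.15 K. The barrier of the first reaction, kind by kind, in kcal/mol: 31.1 (electronic energy), 29.5 (with zero-point energy), 29.5 (enthalpy), 29.4 (free energy, harmonic, 1 atm), 29.5 (free energy, low modes after Grimme, 1 M).

Now we move over to the second reaction. Again one molecule goes in, `N[C:12](=[N+:1]=[CH-:5])[CH2:2]N`. We read it as a chain. C5 is a carbon with one hydrogen and a formal negative charge, and it is double-bonded to N1. N1 bears the formal positive charge and is double-bonded in turn to C12. C12 carries an amino group and is singly bonded to C2. C2 is a methylene carbon with an amino group of its own, and one of its two hydrogens is H2. On the right side, `N/[C:12]([N:1]=[CH2:5])=[CH:2]/N`, H2 has moved. C2-H2 breaks and C5-H2 forms. The hydrogen crosses from one end of the four-atom chain C2, C12, N1, C5 to the other end. The drawn double bonds shift along with it. C12-C2 rises to a double bond, and C12-N1 drops to a single bond. What we find at the end is a terminal methylene carbon at C5, still double-bonded to N1, and a carbon-carbon double bond with an amino group on each of its carbons. Both formal charges are gone here too. The bonds to hydrogen in the reactant are one on C5, two on C2 and two on each amino group, seven altogether.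

The second reaction's barrier in kcal/mol: electronic energy 26.8; with zero-point energy 24.0; enthalpy 23.6; free energy (harmonic, 1 atm) 24.7; free energy (low modes after Grimme, 1 M) 24.5. From 1 atm to 1 M neither free-energy barrier moves: in each reaction one species becomes one saddle point. Apart from the standard state, the last step moves the first reaction's barrier by +0.1 and the second's by -0.2 kcal/mol: the low modes' treatment after Grimme.

We step back and set the two drawings next to each other. Both reactants are drawn with a positive nitrogen and a negative atom bonded directly to it, and both products are drawn free of charges. In both, something moves from one atom to another inside the same molecule; one bond breaks and one bond forms. Then the differences. In the first reaction the traveller is a whole vinyl group, and it goes between neighbours, from nitrogen to oxygen. In the second reaction the traveller is a single hydrogen, and it goes from carbon to carbon with two atoms in between. The first reaction keeps its double bonds where they are drawn, and the second reaction moves one of them along the chain. The first molecule holds an oxygen, a methyl group and an imine arm; the second holds two amino groups. The two differ in many ways, and we keep them all in view.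

Sorting them by what moves, in the second reaction a hydrogen is among the atoms whose bonds form or break, in the first reaction none is; both start from one molecule and end as one. For the vinyl shift from nitrogen to oxygen, set among its kin, the first reaction's zero-point step, -1.6 kcal/mol, lies between the first and the last tenth of the 5,257 reactions from one molecule with no hydrogen among the atoms whose bonds form or break: median -1.9, first and last tenth -3.3 and -0.8 kcal/mol. Next to other hydrogen transfers, the second reaction's zero-point step, -2.8 kcal/mol, lies between the first and the last tenth of the 830 reactions from one molecule, where a hydrogen goes from carbon to carbon: median -3.7, first and last tenth -5.2 and -2.7 kcal/mol. With both drawings in view, the calculation finds that adding zero-point energy moves the second reaction's barrier by -2.8 and the first reaction's by -1.6 kcal/mol: the second reaction's step is the lower by 1.2 kcal/mol. Our count of bonds to hydrogen comes back here: above 2,500 cm-1 the first reaction has eight modes in the reactant and eight at the saddle point, the second seven and six; in both the first count equals the number of bonds to hydrogen atoms. In the second reaction C2-H2 breaks, and the modes above 2,500 cm-1 move the first reaction's barrier by 0.0 and the second's by -4.0 kcal/mol: the second reaction's part is the lower by 4.0 kcal/mol; all other modes together move the first's by -1.6 and the second's by +1.2 kcal/mol. Looking beyond our pair, as in 79 of 100 pairs of this kind, the reaction with a hydrogen among the atoms whose bonds form or break has the lower zero-point step. In the second reaction the bond to hydrogen that is being broken has lost its stiff stretch at the saddle point: that motion has become the way over the barrier; half a quantum of a stretch near 3,000 cm-1, some 4 kcal/mol, is no longer there to be paid. We close with the vinyl shift beside the hydrogen shift: the first reaction's barrier less the second's is +4.3 kcal/mol in electronic energy and +5.0 kcal/mol in free energy (low modes after Grimme, 1 M): the gap moves by no more than 1.0 kcal/mol.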